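Which bonds change between which atoms in the step `C1CC1[N+:8](=[CH2:1])[O-:9].FC(F)(F)[N:6]=[CH2:4]>>FC(F)(F)[N:6]1[CH2:1][N:8](C2CC2)[O:9][CH2:4]1`, and how far apart do two kinds of calculation place its barrier? The reacting carbon C1 of the nitrone `[CH2:1]=[N+:8]([O-:9])C1CC1` is a methylene end, with two hydrogen atoms and a double bond to N8. N8 carries the cyclopropyl group, a three-membered carbon ring, and is joined to O9 by a single bond; as drawn, N8 bears a formal positive charge and O9 a formal negative charge. The imine `[CH2:4]=[N:6]C(F)(F)F` also has a methylene end, C4, doubly bonded to N6, and N6 carries the trifluoromethyl group. No substituent other than hydrogen stands on C1 or on C4.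

As drawn, from left to right, this step is a 1,3-dipolar cycloaddition of a nitrone to an imine.

The nitrone brings three atoms to the reaction, C1, N8 and O9, and the imine brings two, N6 and C4. Two bonds form between the molecules. C1-N6 joins the methylene end of the nitrone to the nitrogen of the imine, and O9-C4 joins the oxygen of the nitrone to the methylene end of the imine. C1-N8 drops to a single bond, and N6-C4 drops to a single bond. In the product a new ring closes through N6, C1, N8, O9 and C4, and N8 and O9 no longer bear a formal charge. C1 now stands between N6 and N8, and C4 between N6 and O9, each with its two hydrogen atoms. The cyclopropyl group remains on N8 and the trifluoromethyl group on N6.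

The geometries come from B3LYP-D3(BJ)/def2-SVP; the barriers, electronic energies in the gas phase, count from the separated molecules. The transition state computed for this step is the exo one; the endo one lies lower in energy. From B3LYP/def2-SVP to B3LYP-D3(BJ)/def2-SVP this step's barrier goes from 9.6 kcal/mol to 2.8 kcal/mol: by -6.8 kcal/mol. Of its class 47 steps are computed alike: for them that move has a median of -8.0 kcal/mol, and eight of ten lie between -8.9 kcal/mol and -6.7 kcal/mol: this step lies inside that span. A next step of this class computed alike: its barrier at B3LYP/def2-SVP plus the class's median, give or take 1.3 kcal/mol, is what to expect at B3LYP-D3(BJ)/def2-SVP: it held in eight of ten or more of these steps. For this step too the sum came within the allowance: 1.6 kcal/mol, 1.2 kcal/mol from its barrier at B3LYP-D3(BJ)/def2-SVP; without the median added the miss is 6.8 kcal/mol; this step is itself among the 47 steps counted.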